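`C[c:8]1[n:4][n:5](-c2c(F)c(F)c(F)c(F)c2F)[c:6](=O)[o:3]1`

The bonds at issue, C8-O3, N5-C6, C8-N4 and C6-O3, stand in the reaction `C[c:8]1[n:4][n:5](-c2c(F)c(F)c(F)c(F)c2F)[c:6](=O)[o:3]1>>C[C:8]#[N+:4][N-:5]c1c(F)c(F)c(F)c(F)c1F.O=[C:6]=[O:3]`. As drawn, from left to right, this step is a loss of carbon dioxide from a 1,3,4-oxadiazol-2(3H)-one to a nitrile imine.

The reactant holds a five-membered ring of C8, N4, N5, C6 and O3. C8 bears a methyl group and is joined to N4 by the ring's carbon-nitrogen double bond. N4 carries no substituent and is bonded to N5. N5 bears the pentafluorophenyl group, a six-membered carbon ring with fluorine on all five of its free positions, and is also bonded to C6. C6 is a carbonyl carbon: it carries an oxygen outside the ring and is bonded to O3, and O3 closes the ring back to C8.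

Two bonds break, C8-O3 and N5-C6, and both are ring bonds. They flank the C6-O3 unit, and so they divide the ring into two parts: C6 and O3 on one side, and C8, N4 and N5 on the other. No bond forms between atoms that were apart in the reactant. C6 and O3 stay bonded and leave with the carbonyl oxygen as carbon dioxide, in which C6-O3 rises to a double bond. New in the other product is a triple bond C8-N4, with a formal positive charge on N4 and a formal negative charge on N5. The methyl group stays on C8 and the pentafluorophenyl group on N5, and no bond within either group is among those that change.

Gas phase, electronic energies, barriers from the reactant at its lowest located minimum; the geometries come from B3LYP-D3(BJ)/def2-SVP. From B3LYP-D3(BJ)/def2-SVP to B3LYP-D3(BJ)/def2-TZVP this step's barrier goes from 50.9 kcal/mol to 48.3 kcal/mol: by -2.6 kcal/mol. In its class, 54 steps computed alike, the same change comes to -2.6 kcal/mol in the median and to between -3.3 kcal/mol and -2.5 kcal/mol in eight of ten: this step lies inside that span. In eight of ten or more of these steps the class's median, added to the barrier at B3LYP-D3(BJ)/def2-SVP, gave the barrier at B3LYP-D3(BJ)/def2-TZVP to within 0.7 kcal/mol: on a next step of the class computed alike allow for that much. For this step too the sum came within the allowance: 48.3 kcal/mol, 0.0 kcal/mol from its barrier at B3LYP-D3(BJ)/def2-TZVP; with nothing added the two barriers lie 2.6 kcal/mol apart; this step is itself among the 54 steps counted.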